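`Fc1ccccc1[C:8]#[N+:9][O-:7].C1[CH:3]=[CH:6]1`

Five atoms make up the ring where the bonds change: C8, N9, O7, C6 and C3. Three of them come from one molecule and two from the other. The whole reaction, for later reference: `Fc1ccccc1[C:8]#[N+:9][O-:7].C1[CH:3]=[CH:6]1>>Fc1ccccc1[C:8]1=[N:9][O:7][C@@H:6]2C[C@H:3]12`.

Molecule one is `Fc1ccccc1[C:8]#[N+:9][O-:7]`. A benzene ring carries a three-atom unit through C8: C8 is triple-bonded to N9, and N9 is singly bonded to O7. Formal charges: plus on N9, minus on O7. The fluorine stands on the ring carbon next to the one bearing C8, so the group on C8 is an ortho-fluorophenyl group. N9 and O7 carry no other group.

Molecule two is `C1[CH:3]=[CH:6]1`, cyclopropene: a three-membered carbon ring with a double bond between C3 and C6. The third ring atom is a methylene carbon with no label. C3 and C6 each carry one hydrogen, and each is bonded to that methylene carbon.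

Now the bond changes. Two bonds form: C8-C3 forms at one end of the three-atom unit, and O7-C6 forms at the other. In the same step, C8-N9 drops to a double bond and C3-C6 drops to a single bond. The formal charges on N9 and O7 are gone in the product.

The product is `Fc1ccccc1[C:8]1=[N:9][O:7][C@@H:6]2C[C@H:3]12`, a fused bicyclic compound: a five-membered ring with oxygen and nitrogen as neighbours, fused to a three-membered carbon ring. The two rings share C3 and C6, and the methylene carbon stays in the three-membered ring, bridging them. The ortho-fluorophenyl group stays on C8, now a ring carbon, with its fluorine in the same place on the benzene ring. C3 and C6 keep their hydrogens, and the product is drawn with defined configuration at both.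

As drawn, this reaction is a 1,3-dipolar cycloaddition of a nitrile oxide to an alkene; a card of that class is counted over 54 such reactions that we have computed ourselves, each with a path that joins its two ends; all of them pair a nitrile oxide with a cyclopropene. A barrier counts from the separated molecules; all energies are electronic, at ωB97M-V/def2-TZVP//B3LYP-D3(BJ)/def2-SVP in the gas phase. Eight of ten barriers of the card lie between 8.6 kcal/mol and 12.7 kcal/mol; the median is 9.7 kcal/mol. As an estimate for a member left out, the median of the others has a mean absolute error of 1.4 kcal/mol; for 70% of the members it lies within two kcal/mol. The card's estimate for this reaction, made without it, comes to 9.7 kcal/mol. The calculation gives a barrier of 9.4 kcal/mol. This barrier lies inside the span in which eight of ten of the card's barriers lie. The estimate missed by 0.3 kcal/mol, too high; that is smaller than the card's mean error of 1.4 kcal/mol. At the saddle point, C8-C3 measures 2.26 Å to 2.31 Å in eight of ten of the card's reactions, 2.28 Å by the card's estimate and 2.27 Å in the calculation; O7-C6 measures 2.35 Å to 2.52 Å in eight of ten of the card's reactions, 2.43 Å by the card's estimate and 2.41 Å in the calculation. The saddle point is early, judged by how far the bond changes have come.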